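`CC/[N:8]=[C:3](\C)[N:9](c1ccoc1)[C:5](C)=O>>CC[N:8](/[C:3](C)=[N:9]/c1ccoc1)[C:5](C)=O`

`CC/[N:8]=[C:3](\C)[N:9](c1ccco1)[C:5](C)=O>>CC[N:8](/[C:3](C)=[N:9]/c1ccco1)[C:5](C)=O`

The pair shown is made of two reactions of a single class: from left to right as drawn, a 1,3-shift of an acyl group between the two nitrogens of an amidine each time.

The single change between the two structures is the carbon of the furan ring that is bonded to N9. The ring oxygen stands three bonds from N9 in the 3-furyl member and two bonds from N9 in the 2-furyl member. On the left-hand side of each reaction stands an N-acetyl amidine: N9 carries the furyl ring and the acetyl carbon C5 and is singly bonded to C3, and C3 carries a methyl group and is doubly bonded to N8, which bears the ethyl group. The right-hand side is an isomer of it, with the acetyl group on N8. In both members, the right-hand side has the new bond C5-N8, and C5-N9 is lost. N9-C3 rises to a double bond, and C3-N8 drops to a single bond. The furyl ring stands directly on N9, an atom whose bonds change, on both sides. On the left-hand side, N9 alone separates the ring from C5 and from C3. On the right-hand side, N9, C3 and N8 lie between the ring and C5.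

Two reaction energies within 1.0 kcal/mol of each other are too close to call; otherwise the more negative one is named as the lower; a reaction energy is, for both members, the difference between the reactant and the product, each at its lowest located minimum, left-hand side subtracted from right-hand side; the structures of reactants and products were optimised once, at B3LYP-D3(BJ)/def2-SVP, and their harmonic frequencies come from that level too; what is compared throughout is the reaction energy at B3LYP-D3(BJ)/def2-SVP in the gas phase; the conditions behind a free energy are an ideal gas at 1 atm for each molecule, and 298.15 K.

In electronic energy the 3-furyl member shows a reaction energy of -5.7 kcal/mol, the 2-furyl member one of -8.0 kcal/mol, so that the 2-furyl member lies 2.3 kcal/mol lower.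

The 3-furyl member has a reaction energy of -4.3 kcal/mol in free energy, the 2-furyl member one of -6.1 kcal/mol: the 2-furyl member is lower in reaction energy by 1.8 kcal/mol.

The difference, the 2-furyl member's reaction energy less the 3-furyl member's, is itself a reaction energy: that of a formal exchange, the 2-furyl member's reaction run forwards and the 3-furyl member's run backwards.

The 3-furyl member's reaction energy shifts by +1.4 kcal/mol between electronic energy and free energy; the 2-furyl member's shifts by +1.9 kcal/mol; that takes the difference from -2.3 kcal/mol to -1.8 kcal/mol: a change of 0.5 kcal/mol.

The count for this class covers 68 pairs built from 62 reactions: signs aside, the median is 0.4 kcal/mol for a reaction energy's shift and 0.5 kcal/mol for a difference's change, and 0.9 kcal/mol bounds the change in eight pairs out of ten; a lower member can be named in electronic energy in 41 pairs: in free energy the same member is lower in 34, the other in none, and the call is too close in 7; this pair is part of that count.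

In the case of one more pair from this class, take the difference as it stands in electronic energy and use that value in free energy: eight pairs out of ten stay within 0.9 kcal/mol; the lower member stays the lower in 34 of 41 pairs that can be ranked; here the difference is no steadier than a single reaction energy, whose median shift is 0.4 kcal/mol against 0.5 kcal/mol; the counts compare one setting with the other and give no verdict on the harmonic treatment.

Held against that rule, this pair's difference changes by 0.5 kcal/mol, within the rule's 0.9 kcal/mol; the 2-furyl member stays the lower member, in electronic energy and in free energy.

How often such an estimate holds was counted on some computed cases of the class; for further cases it may hold less often.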